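A: Which atoms react in `[CH:4]#[N+:6][CH2-:9].COC(OC)[C:5]#[CH:3]>>COC(OC)[C:5]1=[CH:3][CH:4]=[N:6][CH2:9]1`, and what sits on them?

B: The step drawn here, read from left to right, is a 1,3-dipolar cycloaddition of a nitrile ylide to an alkyne. Let us read the groups off the drawing, one molecule at a time. In the ylide `[CH:4]#[N+:6][CH2-:9]` the two reacting ends are C4 and C9, and N6 stands between them. C4 carries one hydrogen. C9 carries two hydrogens and the formal negative charge, and N6 carries the formal positive charge. In the alkyne `COC(OC)[C:5]#[CH:3]` the reacting atoms are C3 and C5, the two ends of the triple bond. C3 carries one hydrogen. C5 carries a carbon that bears one hydrogen and two methoxy groups. Now join the ends of one molecule to the ends of the other: C4-C3 forms, and C9-C5 forms. That makes two new carbon-carbon bonds. C3-C5 is a triple bond in the alkyne and a double bond in the product `COC(OC)[C:5]1=[CH:3][CH:4]=[N:6][CH2:9]1`. The carbon-nitrogen triple bond of the ylide is drawn as a double bond in the product. The product has a ring of five atoms, namely C3, C4, N6, C9 and C5, and it carries no formal charge. In that ring C9 is a methylene group.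

Every barrier is taken from the separated molecules; the barriers told here are electronic energies, all at B3LYP-D3(BJ)/def2-SVP; every structure stays as optimised in the gas phase; a solvent model changes the energy alone. This step's barrier is 3.5 kcal/mol in the gas phase and 5.1 kcal/mol in a conductor-like polarizable continuum model of toluene; the shift with the change of medium is +1.6 kcal/mol. In the class as counted, 305 steps, the median shift of the barrier is +1.0 kcal/mol; eight of ten lie between +0.6 kcal/mol and +1.4 kcal/mol; this step is one of the counted; it lies above that span. When a further step of the class is taken up, the barrier in the conductor-like model of toluene is estimated as the one in the gas phase plus 1.0 kcal/mol, the margin being 0.4 kcal/mol, the farthest that the span runs from its median; no error of a continuum model is in that margin, only the spread of the shift. This step's barrier by the rule is 3.5 kcal/mol plus 1.0 kcal/mol, which is 4.5 kcal/mol, and the calculation in the conductor-like model of toluene has 5.1 kcal/mol, a distance of 0.6 kcal/mol, outside the margin; had nothing been added, 1.6 kcal/mol would lie between the two.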